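At the reactant end of the path, before any bond has started to change, all the atoms of the step still belong to one bicycle, `N#CC1=C(Oc2ccccc2)[C@H]2C=C[C@@H]1O2`, and the step as drawn is `N#C[C:1]1=[C:9](Oc2ccccc2)[C@@H:4]2O[C@H:2]1[CH:6]=[CH:7]2>>N#C[c:1]1[c:9](Oc2ccccc2)[cH:4]o[cH:2]1.[CH:7]#[CH:6]`. The step drawn here, read from left to right, is a retro-Diels-Alder loss of an alkyne from a 7-oxanorbornadiene to a furan.

C2 and C4 are the two bridgehead carbons of the reactant. Each bears one hydrogen, and a single oxygen atom links them directly. Two carbon bridges of two atoms each also run between them. C6 and C7 make up the unsubstituted bridge: each bears one hydrogen, and the two are joined by a double bond. C1 and C9 make up the other bridge, which is also joined by a double bond and carries both substituents. The cyano group sits on C1, and the phenoxy group, attached through its oxygen, sits on C9. C1 is bonded to C2 and C9 is bonded to C4, so the carbon with the cyano group stands next to one bridgehead and the carbon with the phenoxy group next to the other. Counted through carbon alone, C1, C9, C4, C7, C6 and C2 make a six-membered ring. The bridging oxygen divides it into two five-membered rings, one containing C1 and C9, the other containing C6 and C7.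

C4-C7 breaks and C2-C6 breaks. These are the two single bonds that tie the unsubstituted bridge to the bridgeheads. Once they are cut, that bridge leaves as the alkyne `[CH:7]#[CH:6]`, and C6-C7 rises to a triple bond. What remains is the five-membered ring of C1, C9, C4, the oxygen and C2, which is the furan `N#C[c:1]1[cH:2]o[cH:4][c:9]1Oc1ccccc1`. With the furan written in alternating bonds, C4-C9 gains double-bond character, C1-C2 gains double-bond character, and C9-C1 drops to a single bond. The cyano group remains on C1 and the phenoxy group on C9, while the former bridgeheads C2 and C4, each with its hydrogen, become the two ring carbons bonded to the oxygen. One molecule gives two, and no pair of atoms unbonded in the reactant becomes bonded in the products.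

Counted from the minimum at the reactant end of the path, the energies are electronic, at B3LYP-D3(BJ)/def2-SVP in the gas phase; how far a bond has come is measured by the share made of its change in Wiberg bond order from end to end of the path. 40.8 kcal/mol up to the saddle point, +17.0 kcal/mol from end to end of the path. The saddle point has C4-C7 at 2.24 Å (bond order 0.35) and C2-C6 at 2.13 Å (bond order 0.40). There the two breaking bonds have come 62% of their way on the mean; in its class, 181 steps computed alike, the median is 60% and eight of ten lie between 59% and 63%: this step lies at the upper edge of that span, within a point of its end. Up to a reaction energy of +11.1 kcal/mol, their median, these steps make up the less uphill half, with saddle points at a median of 60%; the other half at 61%: within a point of each other: in this class the two halves do not part; this step is of the more uphill half. Three classes, computed alike and ordered by their median reaction energies, each with that median and, behind it, the median of how far the bonds have come at its saddle points: 31 steps of the kind a gas-phase insertion of a singlet carbene into the O-H bond of a single alcohol molecule: -60.7 kcal/mol, 59%; 162 steps of the kind a [3,3]-sigmatropic rearrangement of an allylic cyanate or thiocyanate to an isocyanate or isothiocyanate: -29.8 kcal/mol, 38%; this step's own class, 181 steps: +11.1 kcal/mol, 60%. In this step's class the bonds have come within 3 points of the class's median in eight of ten or more of the steps: so much to allow for on a next step of the class.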